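Start with the two molecules as drawn. The diene `O=[N+]([O-])/[CH:8]=[CH:3]/[CH:6]=[CH2:1]` carries a nitro group on C8, one end of its four-carbon chain; the other end, C1, is a plain methylene. The alkene `N#CCOC(=O)[CH:2]=[CH2:9]` has the ester carbonyl on C2. The alcohol part of that ester is a methylene that bears a cyano group. C9 is the unsubstituted end of the alkene.

The product `N#CCOC(=O)[C@H:2]1[C@@H:8]([N+](=O)[O-])[CH:3]=[CH:6][CH2:1][CH2:9]1` tells which ends meet. C1-C9 forms and C8-C2 forms, so the nitro-bearing carbon ends up next to the ester-bearing carbon in a cyclohexene. Within the old diene, C1-C6 drops to a single bond and C3-C8 drops to a single bond, while C6-C3 rises to a double bond. In the alkene, C9-C2 drops to a single bond. At the saddle point the reacting atoms form a ring of six atoms, with the diene s-cis and the approach endo.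

The saddle point and the minima on both sides were optimised at B3LYP-D3(BJ)/def2-SVP, and the other levels are single points on those geometries. What does a chemist who reads a barrier for this step need to ask? How high is the barrier at the geometry's own level, and what do the other levels give? How much energy does ring closure release at each? What does the dispersion term contribute?

A word on bookkeeping: barriers are counted from the separated molecules; unless something else is named they are given in electronic energy, in the gas phase, at B3LYP-D3(BJ)/def2-SVP.

For the height of the saddle point, on the geometries optimised at B3LYP-D3(BJ)/def2-SVP, the saddle point's and those of the minima on both sides, the barrier in electronic energy above the separated molecules in the gas phase comes to 5.6 kcal/mol at B3LYP-D3(BJ)/def2-SVP, 17.3 kcal/mol at B3LYP/def2-SVP and 12.5 kcal/mol at M06-2X/def2-TZVP.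

The reaction energies come next, in the same order of levels. The geometry's own level gives a -46.5 kcal/mol reaction energy in electronic energy between the separate, relaxed molecules of the two sides at B3LYP-D3(BJ)/def2-SVP in the gas phase. With the dispersion term left off, the calculation finds a -37.1 kcal/mol reaction energy in electronic energy between the separate, relaxed molecules of the two sides at B3LYP/def2-SVP//B3LYP-D3(BJ)/def2-SVP in the gas phase. The third level yields a -45.4 kcal/mol reaction energy in electronic energy between the separate, relaxed molecules of the two sides at M06-2X/def2-TZVP//B3LYP-D3(BJ)/def2-SVP in the gas phase.

Now the shifts in the barrier against the geometry's own level. As for the dispersion term, at B3LYP-D3(BJ)/def2-SVP, in electronic energy, the D3(BJ) dispersion term lowers the barrier, counted from the separated molecules, by 11.7 kcal/mol. As for the third level, going from B3LYP-D3(BJ)/def2-SVP to M06-2X/def2-TZVP//B3LYP-D3(BJ)/def2-SVP, in electronic energy in the gas phase, raises the barrier, counted from the separated molecules, by 6.9 kcal/mol.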